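In `C[CH:1]=[N+:6]=[N-:5].CC(C)(C)[C:2]#[C:9]C>>CC(C)(C)[C:2]1=[C:9](C)[N:5]=[N:6][C@H:1]1C` you have to make two bonds, C1-C2 and N5-C9. The step drawn here, read from left to right, is a 1,3-dipolar cycloaddition of a diazo compound to an alkyne. And what has to break? No bond breaks outright, as drawn: C1-N6 drops to a single bond, and C2-C9 goes from a triple to a double bond. Who are the partners? On the left stands the diazo compound `C[CH:1]=[N+:6]=[N-:5]`. Its chain runs C1, N6, N5: N6 carries the formal plus charge, N5 the formal minus charge, and C1 bears one hydrogen and a methyl group. Its partner is the alkyne `CC(C)(C)[C:2]#[C:9]C`, where C2 bears a tert-butyl group and C9 a methyl group. Which end meets which? C1 goes to the tert-butyl carbon C2, and the terminal nitrogen N5 goes to the methyl carbon C9. What is new in `CC(C)(C)[C:2]1=[C:9](C)[N:5]=[N:6][C@H:1]1C`? You get a ring of five atoms with no formal charge, in which C1 is now a stereocentre bearing C2, N6, its hydrogen and its methyl group, while C9 bears N5, C2 and its methyl group. Gas phase, electronic energies, barriers from the complex of the two partners; the geometries come from B3LYP-D3(BJ)/def2-SVP. 24.4 kcal/mol at M06-2X/def2-TZVP, 22.9 kcal/mol at ωB97M-V/def2-TZVP: this step's barrier moves by -1.5 kcal/mol between the two. Computed alike, 54 steps of its class show a median move of -1.5 kcal/mol; eight of ten are found in the span from -2.1 kcal/mol to -1.1 kcal/mol: this step lies inside that span. On a next step computed alike the M06-2X/def2-TZVP barrier and the class's median together estimate the barrier that ωB97M-V/def2-TZVP would give, allowance 0.6 kcal/mol: for eight of ten or more of the counted steps the allowance was enough. By themselves this step's two barriers differ by 1.5 kcal/mol; once the median is added the distance is 0.0 kcal/mol (the sum: 22.9 kcal/mol): within the allowance. The 54 steps counted do not include this step.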